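`[H]/N=[CH:8]\C.C=[C:4](C)[NH:1]N`

C4-C8 forms, N1-H8 forms, C8-H8 breaks and N1-C4 breaks in the reaction `[H]/N=[CH:8]\C.C=[C:4](C)[NH:1]N>>[H]/N=[C:8](\C)[C:4](=C)C.N[NH2:1]`. This step is classed by the bonds that change in it: a carbon-carbon bond forms, a hydrogen-nitrogen bond forms, a carbon-hydrogen bond breaks and a carbon-nitrogen bond breaks; the other members are steps that start from two molecules, taken from a public data set and computed anew, that share this pattern. Membership goes by the changing bonds and by which of them share an atom, not by what else the molecules bear; the largest member has 10 non-hydrogen atoms. One molecule is a small imine, the imine of acetaldehyde. Its C8 carries a methyl group, a single hydrogen, H8, and a double bond to a nitrogen that bears one hydrogen of its own. The other molecule is a hydrazine with an isopropenyl group on one nitrogen, and that nitrogen is N1. N1 bears one hydrogen, the terminal amino group and C4. C4 carries no hydrogen: its other neighbours are a methyl group and a methylene end, bound to C4 by a carbon-carbon double bond. The reacting atoms are C4, C8, H8 and N1, and at the saddle point they form a ring of four atoms. In the imine product C8 bears C4 in place of H8, and C4 bears C8 in place of N1, with a carbon-nitrogen double bond and a carbon-carbon double bond now linked through the new C4-C8 bond. The other product is hydrazine, in which N1 bears the former H8, its own hydrogen and the amino group. Barriers from the separated molecules, in electronic energy, in the gas phase, on geometries optimised at B3LYP-D3(BJ)/def2-SVP. At M06-2X/def2-TZVP this step's barrier is 71.8 kcal/mol, at ωB97M-V/def2-TZVP 71.3 kcal/mol: a move by -0.5 kcal/mol. For that change the class's median is 0.0 kcal/mol over 130 steps computed alike; eight of ten lie between -0.9 kcal/mol and +0.5 kcal/mol; this step lies inside that span. Between M06-2X/def2-TZVP and ωB97M-V/def2-TZVP the class's median move is small, 0.0 kcal/mol: on a next step of this class computed alike it is the allowance that counts: 0.9 kcal/mol around the barrier at M06-2X/def2-TZVP with the median added, as in eight of ten or more of these steps. If nothing is added, this step's barrier at M06-2X/def2-TZVP is 0.5 kcal/mol off the one at ωB97M-V/def2-TZVP; with the median added the sum reads 71.8 kcal/mol and misses by 0.5 kcal/mol: within the allowance. This step is one of the 130 steps counted.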